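`C[C:8]1=[CH:9][CH:1]=[CH:3]C1.FC(F)(F)[CH:4]=[O:2]>>C[C@@:8]12C[C@@H:3]([CH:1]=[CH:9]1)[O:2][C@H:4]2C(F)(F)F`

`C[C:8]1=[CH:9][CH:1]=[CH:3]C1.C[CH:4]=[O:2]>>C[C@@:8]12C[C@@H:3]([CH:1]=[CH:9]1)[O:2][C@H:4]2C`

Read from left to right, both reactions drawn here are of one class: each is a hetero-Diels-Alder reaction of a diene with a heterodienophile.

Both members start from one diene, a five-membered carbon ring with double bonds at C8-C9 and C1-C3. A methylene carbon closes this ring between C3 and C8, and C8 also bears a methyl group. The partner of the diene is in each case an aldehyde: its carbon, C4, carries one hydrogen and is double-bonded to the oxygen O2. In both reactions two bonds form, C8-C4 and C3-O2, and no bond breaks. C8-C9, C1-C3 and C4-O2 each drop to a single bond, and C9-C1 rises to a double bond. The one group that is changed stands on C4: the trifluoromethyl member has a trifluoromethyl group there, the methyl member a methyl group. This group sits directly on an atom of the new bond C8-C4. Each product is a bicycle. Its six-membered ring runs through C8, C9, C1, C3, O2 and C4, with O2 as an ether oxygen between C3 and C4, and the methylene carbon bridges C3 and C8. The two products differ in the group on C4 alone.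

Both media are asked on one set of geometries, optimised in the gas phase; the zero of both barriers is the separated molecules; gaps of 1.0 kcal/mol or less are left uncalled; every barrier below is an electronic energy at B3LYP-D3(BJ)/def2-SVP. In the gas phase the barrier is 6.1 kcal/mol for the trifluoromethyl member and 17.9 kcal/mol for the methyl member, a gap of 11.8 kcal/mol with the trifluoromethyl member as the lower. In a conductor-like polarizable continuum model of toluene the calculation gives 5.7 kcal/mol for the trifluoromethyl member and 18.5 kcal/mol for the methyl member; the trifluoromethyl member's is the lower by 12.8 kcal/mol. From the gas phase to the conductor-like model of toluene the trifluoromethyl member's barrier moves by -0.4 kcal/mol and the methyl member's by +0.6 kcal/mol; the gap, the methyl member's barrier less the trifluoromethyl member's, goes from +11.8 kcal/mol to +12.8 kcal/mol: a move of 1.0 kcal/mol. Over 507 counted pairs, made of 515 reactions of this class, the median size of a barrier's move is 0.5 kcal/mol, that of a gap's move 0.3 kcal/mol; 0.7 kcal/mol or less holds for eight of ten gaps; the order that is called in the gas phase, in 355 pairs, stands in the conductor-like model of toluene in 337, is turned round in none and is too close to call in 18; this pair is among those counted. Should a further pair of this class come up, the gap in the gas phase stands for the gap in the conductor-like model of toluene, give or take 0.7 kcal/mol in eight cases of ten; the barriers themselves move somewhat further: 0.5 kcal/mol in the median against 0.3 kcal/mol, less than twice as far; these numbers are on the change of medium alone, not on how true the continuum model is. Worked on this pair: a move of 1.0 kcal/mol, beyond the 0.7 kcal/mol that eight of ten keep; the order of the two holds, with the trifluoromethyl member the lower in the gas phase as in the conductor-like model of toluene.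

How often such an estimate holds was counted on some computed cases of the class; for further cases it may hold less often.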